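As drawn, `O=C[C@@H]1[O:3][CH2:7][CH2:6]1>>O=C[C@H]([O+:3]=[CH-:7])[CH3:6]` starts from an oxetane, a four-membered ring of O3, C7, C6 and one methine carbon, and that methine carbon, the neighbour of both O3 and C6, bears a formyl group. The class of this step gathers steps that start from one molecule, drawn from two public data sets and recomputed at one level, in each of which, as here, a carbon-hydrogen bond forms, a carbon-carbon bond breaks, a carbon-hydrogen bond breaks and a carbon-oxygen single bond becomes a double bond. Of a structure only the changing bonds, and which of them have an atom in common, decide on membership; 10 non-hydrogen atoms is the largest member's size. C7 and C6 are the two methylene carbons of the ring: C7 is bonded to O3, to C6 and to two hydrogens, one of them H7, while C6 is bonded to C7, to the methine carbon and to two hydrogens of its own. Neither methylene carbon bears a substituent other than hydrogen. The one group outside the ring is the formyl group, whose carbon stands two bonds from O3 and two bonds from C6. O3 is bonded to C7 and to the methine carbon, and it bears no formal charge. The C6-C7 bond breaks, which opens the ring. The C7-H7 bond breaks and the C6-H7 bond forms in the same step, and the C7-O3 bond rises to a double bond. At the saddle point three of the four named atoms form a ring, and the other labelled atom lies outside it. The product `[CH-:7]=[O+:3][C@H]([CH3:6])C=O` is an open chain: C6 is now a methyl group on the methine carbon, O3 bears a formal positive charge, and C7, a terminal carbon with one hydrogen, bears a formal negative charge. Measured from the minimum at the reactant end of the path, the two barriers share one level, B3LYP-D3(BJ)/def2-SVP, which also gave geometries and harmonic frequencies; the gas counts as ideal, 1 atm, 298.15 K; in this class one molecule passes through the saddle point. To reach a free energy of activation the electronic barrier is corrected for zero-point energy, for thermal enthalpy and, through minus the temperature times its change, for entropy. This step's barrier is 86.8 kcal/mol in electronic energy and 82.9 kcal/mol in free energy: a correction of -3.9 kcal/mol. Over 199 counted steps of the class: a median correction of -4.2 kcal/mol, -6.1 kcal/mol to -3.2 kcal/mol for four in five; this step's correction lies inside that range. With 4.2 kcal/mol taken off, the electronic barrier met the barrier in free energy within 1.9 kcal/mol in at least four of five counted steps; the same serves for a further step of the class. Applied here the rule yields 82.6 kcal/mol, the calculation 82.9 kcal/mol; that leaves 0.3 kcal/mol, which is inside the margin.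

How often such an estimate holds was counted on some computed cases of the class; for further cases it may hold less often.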